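I start with what is drawn. The first partner is `[O-:3][N+:1]#[C:2]Cl`. Its atoms lie in a chain: chlorine on C2, then N1 with a formal positive charge, then O3 with a formal negative charge. The second partner is `[CH2:5]=[C:7](C)CC`. Here C7 bears a methyl and an ethyl group, and C5 is a plain methylene end.

Now the product, `CC[C@@:7]1(C)[CH2:5][O:3][N:1]=[C:2]1Cl`. It holds a ring of five atoms. C2-C7 forms. O3-C5 forms. C2-N1 drops to a double bond, and C7-C5 drops to a single bond. C7 ends up with four carbon neighbours. I commit to that: two new bonds, closed through a ring of five reacting atoms at the transition state.

How high should the climb be? The forecaster reasoned that the chlorine would make the first partner more reactive, and that the two alkyl groups would raise the filled orbital of the alkene. It thought that the alkyl groups near the forming bond would cost something in return. From these two sides one would expect a barrier of the usual size for such additions.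

What about the energy released? The forecaster argued that two pi bonds would be traded for two sigma bonds. It expected a strong release, which it thought would be trimmed somewhat by the quaternary centre.

I need a convention now: energies are given in electronic energy at ωB97M-V/def2-TZVP//B3LYP-D3(BJ)/def2-SVP in the gas phase, unless something else is named, and a barrier is counted from the separated molecules. For this saddle point the calculation finds a barrier of 11.8 kcal/mol in electronic energy above the separated molecules at ωB97M-V/def2-TZVP//B3LYP-D3(BJ)/def2-SVP in the gas phase. The blind forecast of 13.0 kcal/mol for the barrier in electronic energy above the separated molecules at ωB97M-V/def2-TZVP//B3LYP-D3(BJ)/def2-SVP in the gas phase was 1.2 kcal/mol too high, which counts as a hit. The other side of the step has a -60.2 kcal/mol reaction energy in electronic energy between the separate, relaxed molecules of the two sides at ωB97M-V/def2-TZVP//B3LYP-D3(BJ)/def2-SVP in the gas phase. On that quantity, the blind forecast of -40.0 kcal/mol for the reaction energy in electronic energy between the separate, relaxed molecules of the two sides at ωB97M-V/def2-TZVP//B3LYP-D3(BJ)/def2-SVP in the gas phase was 20.2 kcal/mol too high.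

Next question: from where do I count? The two partners can form a complex on the way in. Counting from there, I get a barrier of 15.0 kcal/mol in electronic energy above the complex of the two partners at ωB97M-V/def2-TZVP//B3LYP-D3(BJ)/def2-SVP in the gas phase. At the level of the geometry itself, counted from the complex of the two partners the barrier in electronic energy at B3LYP-D3(BJ)/def2-SVP in the gas phase is 5.4 kcal/mol higher than counted from the separated molecules. One caution: in a basis of this size each partner borrows the other's basis functions once the two are close, which lowers the complex and the transition state by a few kcal/mol against the separated molecules (basis-set superposition).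

Then the level of theory. I keep the geometries and change only the method: the barrier in electronic energy above the separated molecules in the gas phase, always with the saddle point and the minima on both sides as optimised at B3LYP-D3(BJ)/def2-SVP, comes to 6.2 kcal/mol at B3LYP-D3(BJ)/def2-SVP, 8.8 kcal/mol at B3LYP-D3(BJ)/def2-TZVP, 11.2 kcal/mol at M06-2X/6-311+G(d,p), 15.1 kcal/mol at M06-2X/def2-TZVP and 11.8 kcal/mol at ωB97M-V/def2-TZVP. Taking the shifts one at a time, in electronic energy in the gas phase, the change from B3LYP-D3(BJ)/def2-SVP to B3LYP-D3(BJ)/def2-TZVP//B3LYP-D3(BJ)/def2-SVP raises the barrier, counted from the separated molecules, by 2.5 kcal/mol. With another functional, in electronic energy in the gas phase, the change from B3LYP-D3(BJ)/def2-SVP to M06-2X/6-311+G(d,p)//B3LYP-D3(BJ)/def2-SVP raises the barrier, counted from the separated molecules, by 5.0 kcal/mol. With that functional in the other basis, in electronic energy in the gas phase, the change from B3LYP-D3(BJ)/def2-SVP to M06-2X/def2-TZVP//B3LYP-D3(BJ)/def2-SVP raises the barrier, counted from the separated molecules, by 8.9 kcal/mol.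

The medium comes at the end. For acetonitrile, going from the gas phase to a conductor-like polarizable continuum model of acetonitrile at B3LYP-D3(BJ)/def2-SVP, in electronic energy, raises the barrier, counted from the separated molecules, by 1.6 kcal/mol. In the second model of it, going from the gas phase to the SMD (solvation model based on density) continuum model of acetonitrile at B3LYP-D3(BJ)/def2-SVP, in electronic energy, moves the barrier, counted from the separated molecules, by 0.9 kcal/mol, which counts as about the same. For toluene, going from the gas phase to a conductor-like polarizable continuum model of toluene at B3LYP-D3(BJ)/def2-SVP, in electronic energy, moves the barrier, counted from the separated molecules, by 0.9 kcal/mol, which counts as about the same. And finally, going from the gas phase to the SMD (solvation model based on density) continuum model of toluene at B3LYP-D3(BJ)/def2-SVP, in electronic energy, moves the barrier, counted from the separated molecules, by 0.9 kcal/mol, which counts as about the same.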